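Take the drawing first, and read it with me: `C[SiH:8](C)[C:2](c1ccc(Br)cc1)=[O:5]>>C[SiH:8](C)[O:5][C:2]c1ccc(Br)cc1`. What sits at the reacting atoms on the left? Silicon, Si8, carries two methyl groups and one hydrogen, and its fourth bond goes to C2. And C2? It is a carbonyl carbon, double-bonded to O5, and it also bears a benzene ring with a bromine at the position opposite C2. The step drawn here, read from left to right, is a 1,2-shift of silicon from carbon to oxygen in an acylsilane. Reactant and product are isomers, one molecule on each side. Which bonds change, then, between the labelled atoms? Si8-C2 breaks, Si8-O5 forms, and C2-O5 drops to a single bond. What do you find that is new in the product? O5 now bridges silicon and carbon, and C2 has two neighbours, O5 and the ring carbon: you are looking at a siloxycarbene. Electronic energies in the gas phase, barriers from the reactant at its lowest located minimum; both levels on geometries from B3LYP-D3(BJ)/def2-SVP. From B3LYP-D3(BJ)/def2-SVP to B3LYP-D3(BJ)/def2-TZVP this step's barrier goes from 36.0 kcal/mol to 32.5 kcal/mol: by -3.5 kcal/mol. Among the 87 steps of its class computed alike the median move is -3.6 kcal/mol; between -4.1 kcal/mol and -3.2 kcal/mol lie eight of ten: this step lies inside that span. An estimate for a next step of the class computed alike: its barrier at B3LYP-D3(BJ)/def2-SVP and the class's median on top, 0.5 kcal/mol either way, for the barrier at B3LYP-D3(BJ)/def2-TZVP; eight of ten or more of the counted steps bear that out. If nothing is added, this step's barrier at B3LYP-D3(BJ)/def2-SVP is 3.5 kcal/mol off the one at B3LYP-D3(BJ)/def2-TZVP; the class's median added gives a sum of 32.4 kcal/mol, 0.1 kcal/mol away: within the allowance. This step is not among the 87 steps counted.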